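`CCC/[CH:10]=[CH:2]\C.C[C:6](=[O:4])[O:3][OH:8]>>CCC[C@H:10]1[C@@H:2](C)[O:8]1.C[C:6]([OH:4])=[O:3]`

`C[Si](C)(C)/[CH:10]=[CH:2]\C.C[C:6](=[O:4])[O:3][OH:8]>>C[Si](C)(C)[C@H:10]1[C@@H:2](C)[O:8]1.C[C:6]([OH:4])=[O:3]`

The two reactions shown share their class: either one, taken from left to right as drawn, is an epoxidation of an alkene by a peracid (the Prilezhaev reaction).

The single change between the two reactions is the group on C10: the propyl member has a propyl group there, attached through carbon, and the trimethylsilyl member has a trimethylsilyl group, attached through silicon. The left-hand side of each reaction holds two molecules. One is an alkene, with a double bond between C2 and C10. The other is a peracid, in which C6 carries a double bond to O4 and a single bond to O3, O3 is bonded to O8, and O8 is bonded to H8. The right-hand side of each reaction also holds two molecules, an epoxide and a carboxylic acid. The epoxide is a three-membered ring of two carbons and one oxygen. In both reactions, C2-O8 and C10-O8 form, closing that ring, and H8-O4 forms in the acid. O8-H8 breaks, and O8-O3 breaks. C2-C10 drops to a single bond, C6-O4 drops to a single bond, and O3-C6 rises to a double bond. The changed group stands directly on an atom whose bonds change: on the left-hand side, on an alkene carbon; on the right-hand side, on a ring carbon next to O8.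

A difference of 1.0 kcal/mol or less is too close to call; above that, the lower reaction energy is the more negative or less positive one; the structures of reactants and products were optimised once, at B3LYP-D3(BJ)/def2-SVP, and both levels use them; for both members the reaction energy is taken between the separate, relaxed molecules of the two sides, right-hand side less left-hand side; only the level changes; the reaction energies stay electronic and in the gas phase. Taken at B3LYP-D3(BJ)/def2-SVP, the reaction energy is -50.1 kcal/mol in the propyl member's case and -46.4 kcal/mol in the trimethylsilyl member's; the propyl member's reaction energy is the lower of the two, by 3.7 kcal/mol. At ωB97M-V/def2-TZVP the propyl member shows a reaction energy of -51.9 kcal/mol, the trimethylsilyl member one of -48.2 kcal/mol; the difference comes to 3.7 kcal/mol, and the lower value belongs to the propyl member. Subtracting the propyl member's reaction energy from the trimethylsilyl member's gives the energy of a formal exchange: the trimethylsilyl member's reaction forwards, the propyl member's backwards. The step from B3LYP-D3(BJ)/def2-SVP to ωB97M-V/def2-TZVP changes the reaction energy of the propyl member by -1.8 kcal/mol and that of the trimethylsilyl member by -1.8 kcal/mol: the difference stays at +3.7 kcal/mol, the same to the tenth. For 570 pairs from 412 reactions of the class, the median sizes are 1.8 kcal/mol for the shift of a reaction energy and 0.2 kcal/mol for the change of a difference; in eight pairs out of ten the change stays at 0.5 kcal/mol or less; a lower member can be named at B3LYP-D3(BJ)/def2-SVP in 314 pairs: at ωB97M-V/def2-TZVP the same member is lower in 289, the other in none, and the call is too close in 25; this pair is part of that count. Looking ahead to the next pair of this class, take the difference as it stands at B3LYP-D3(BJ)/def2-SVP and use that value at ωB97M-V/def2-TZVP: eight pairs out of ten stay within 0.5 kcal/mol; of the 314 ranked pairs the ranking survives in 289; for a single reaction energy the median shift is 1.8 kcal/mol, two times the difference's 0.2 kcal/mol or more; the accuracy of either level is not what these counts test. In this pair the difference is the same to the tenth at both settings, within the rule's 0.5 kcal/mol; at B3LYP-D3(BJ)/def2-SVP as at ωB97M-V/def2-TZVP, the lower reaction energy belongs to the propyl member.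

How often such an estimate holds was counted on some computed cases of the class; for further cases it may hold less often.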